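`C[C@@H:4](C1OCCO1)[C:9](=O)[CH:7]=[N+:8]=[N-:3]>>C[C@@H:4](C1OCCO1)[CH:7]=[C:9]=O.[N:8]#[N:3]`

`COC(=O)O[C@@H:4](C)[C:9](=O)[CH:7]=[N+:8]=[N-:3]>>COC(=O)O[C@@H:4](C)[CH:7]=[C:9]=O.[N:8]#[N:3]`

As drawn, from left to right, either reaction is a Wolff rearrangement.

The two structures differ in one group, the one on C4. The 1,3-dioxolan-2-yl member carries there a cyclic acetal, bonded to C4 through the ring carbon that stands between its two oxygen atoms. That ring has five members: three carbon atoms and two oxygen atoms. The methoxycarbonyloxy member carries there a methyl carbonate unit, bonded to C4 through an oxygen atom. Apart from that group, the two reactants are drawn alike. C4 also bears a methyl group and a hydrogen atom and is bonded to the carbonyl carbon C9; C9 is bonded to the diazo carbon C7, which carries a hydrogen atom and the chain of N8 and N3. Each reactant is an alpha-diazo ketone, with a positive formal charge on N8 and a negative one on N3. In both reactions C4-C9 breaks, C4-C7 forms and C7-N8 breaks. C9-C7 rises to a double bond and N8-N3 to a triple bond. The changed group stands on an atom that loses one bond and gains another, and its own bonds stay as drawn. The products of each reaction are a ketene, in which C9 keeps its oxygen atom and C7 now bears C4, and dinitrogen, made up of N8 and N3.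

The zero of both barriers is the reactant at its lowest located minimum; each structure is the one optimised in the gas phase, with the solvent model added by a single-point calculation; the kind of energy and the level stay the same throughout: electronic energy, at B3LYP-D3(BJ)/def2-SVP; two barriers that lie 1.0 kcal/mol or less apart count as too close to call.

In the gas phase, the 1,3-dioxolan-2-yl member has a barrier of 43.2 kcal/mol and the methoxycarbonyloxy member one of 44.7 kcal/mol; the gap is 1.5 kcal/mol, and the lower barrier is the 1,3-dioxolan-2-yl member's.

In a conductor-like polarizable continuum model of toluene one finds a barrier of 43.0 kcal/mol for the 1,3-dioxolan-2-yl member and of 44.6 kcal/mol for the methoxycarbonyloxy member; between the two lies a gap of 1.6 kcal/mol, the 1,3-dioxolan-2-yl member being the lower.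

Going from the gas phase to the conductor-like model of toluene, the barrier of the 1,3-dioxolan-2-yl member moves by -0.2 kcal/mol, that of the methoxycarbonyloxy member by -0.1 kcal/mol; the gap, the methoxycarbonyloxy member's barrier less the 1,3-dioxolan-2-yl member's, goes from +1.5 kcal/mol to +1.6 kcal/mol: a move of 0.1 kcal/mol.

Over 65 counted pairs, made of 69 reactions of this class, a barrier's move has a median size of 0.3 kcal/mol, a gap's move one of 0.2 kcal/mol, and eight of ten gaps move by no more than 0.3 kcal/mol; the order that is called in the gas phase, in 24 pairs, stands in the conductor-like model of toluene in 23, is turned round in none and is too close to call in 1; this pair is one of those counted.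

As for a further pair of this class, the estimate of the gap in the conductor-like model of toluene is the gap in the gas phase, to within 0.3 kcal/mol in eight cases of ten; the barriers themselves move somewhat further: 0.3 kcal/mol in the median against 0.2 kcal/mol, less than twice as far; these numbers leave aside how near the continuum model comes to the truth.

This pair's own move of the gap, 0.1 kcal/mol, lies within the 0.3 kcal/mol that covers eight cases of ten; the order of the two holds, with the 1,3-dioxolan-2-yl member the lower in the gas phase as in the conductor-like model of toluene.

How often such an estimate holds was counted on some computed cases of the class; for further cases it may hold less often.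

Outside that comparison, on the same geometries, the more reliable ωB97M-V/def2-TZVP gives gas-phase barriers of 31.6 kcal/mol for the 1,3-dioxolan-2-yl member and 36.2 kcal/mol for the methoxycarbonyloxy member.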